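Look at the two molecules as drawn before you think about any energy. The dipole `Cl[C:6]#[N+:3][O-:4]` is a chain of three reacting atoms, with a chlorine on C6, a formal positive charge on N3 and a formal negative charge on O4. Its partner `C=CC(=O)[CH:2]=[CH2:5]` is a ketone with a vinyl group on each side of the carbonyl carbon; C2 sits next to that carbonyl carbon, and C5 is the methylene end. What has to happen? C6-C2 forms and O4-C5 forms, while C2-C5 drops to a single bond and C6-N3 drops to a double bond. The product `C=CC(=O)[C@H:2]1[C:6](Cl)=[N:3][O:4][CH2:5]1` holds a ring of five atoms and keeps the other vinyl group untouched. At the saddle point the reacting atoms form a ring of five atoms, with the ketone's carbonyl group s-cis to the reacting C2-C5 double bond.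

How high would you put the climb from the structures alone? The forecaster reasoned that the ketone makes the alkene poor in electrons. It thought the dipole moderately electrophilic, so the orbital match should be reasonable and no better. The forecaster argued that the chlorine on C6 would pull the dipole's orbitals down and would help this pairing somewhat less. One would therefore expect a barrier typical of such cycloadditions to activated alkenes. For the reaction energy, the forecaster reasoned that two pi bonds would turn into two sigma bonds and that the dipole should start high in energy, so a large release was expected.

Now we need a convention: what follows is electronic energy at ωB97M-V/def2-TZVP on geometries from B3LYP-D3(BJ)/def2-SVP in the gas phase wherever nothing else is named, with each barrier counted from the separated molecules. For this saddle point the calculation finds a barrier in electronic energy above the separated molecules at ωB97M-V/def2-TZVP//B3LYP-D3(BJ)/def2-SVP in the gas phase that comes to 7.2 kcal/mol. On the height of the climb, the blind forecast of 12.5 kcal/mol for the barrier in electronic energy above the separated molecules at ωB97M-V/def2-TZVP//B3LYP-D3(BJ)/def2-SVP in the gas phase was 5.3 kcal/mol too high. The blind forecast of -42.0 kcal/mol for the reaction energy in electronic energy between the separate, relaxed molecules of the two sides at ωB97M-V/def2-TZVP//B3LYP-D3(BJ)/def2-SVP in the gas phase was 15.5 kcal/mol too high.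

Is that the only value you can quote for this one saddle point? Keep the structures fixed and change the method: on the geometries optimised at B3LYP-D3(BJ)/def2-SVP, the saddle point's and those of the minima on both sides, the barrier in electronic energy above the separated molecules in the gas phase comes to 2.4 kcal/mol at B3LYP-D3(BJ)/def2-SVP, 7.3 kcal/mol at M06-2X/6-311+G(d,p), 10.4 kcal/mol at M06-2X/def2-TZVP, 7.0 kcal/mol at ωB97X-D/6-311+G(d,p) and 7.2 kcal/mol at ωB97M-V/def2-TZVP. Set each against the geometry's own method. In electronic energy in the gas phase, the change from B3LYP-D3(BJ)/def2-SVP to ωB97X-D/6-311+G(d,p)//B3LYP-D3(BJ)/def2-SVP raises the barrier, counted from the separated molecules, by 4.6 kcal/mol. In electronic energy in the gas phase, the change from B3LYP-D3(BJ)/def2-SVP to M06-2X/6-311+G(d,p)//B3LYP-D3(BJ)/def2-SVP raises the barrier, counted from the separated molecules, by 5.0 kcal/mol. With the other basis set for that same functional, in electronic energy in the gas phase, the change from B3LYP-D3(BJ)/def2-SVP to M06-2X/def2-TZVP//B3LYP-D3(BJ)/def2-SVP raises the barrier, counted from the separated molecules, by 8.0 kcal/mol.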